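`O=[S@@:3]1[CH2:6][CH:7]=[CH:9][C@H:8](c2ccc(Cl)cc2)[O:4]1`

A para-chlorophenyl group sits on C8, next to the ring oxygen O4, and S3 carries a doubly bonded oxygen outside the ring. The step as drawn: `O=[S@@:3]1[CH2:6][CH:7]=[CH:9][C@H:8](c2ccc(Cl)cc2)[O:4]1>>O=[S:3]=[O:4].Clc1ccc(/[CH:8]=[CH:9]\[CH:7]=[CH2:6])cc1`. As drawn, from left to right, this step is a retro-hetero-Diels-Alder loss of sulfur dioxide from a sultine to a diene. On the left stands one molecule, with a six-membered ring running S3, C6, C7, C9, C8, O4 and back to S3. S3 is bonded to O4, to the methylene carbon C6 and to the outside oxygen. C6 joins S3 to the alkene carbon C7, and C7 is double-bonded to C9. C8 holds one hydrogen, the aryl ring, C9 and O4. S3 and C8 are both drawn as stereocentres. On the right stand two molecules. One is sulfur dioxide, `O=[S:3]=[O:4]`, with S3 bearing O4 and the outside oxygen. The other is the open-chain diene `[CH2:6]=[CH:7]/[CH:9]=[CH:8]\c1ccc(Cl)cc1`, whose chain runs C6, C7, C9, C8, with C6 as a terminal methylene and the aryl ring on C8. Two ring bonds break: C6-S3 and C8-O4. C6-C7 rises to a double bond. C9-C8 rises to a double bond. C7-C9 drops to a single bond. O4-S3 rises to a double bond. As drawn, the C9-C8 double bond of the diene is cis, with the aryl ring and the vinyl group on the same side. The geometries come from B3LYP-D3(BJ)/def2-SVP and stay the same at both levels; by reaction energy is meant the difference between the separate, relaxed molecules of the two sides; the comparison is of electronic energies in the gas phase. At B3LYP-D3(BJ)/def2-SVP this step's reaction energy is 10.1 kcal/mol; at B3LYP-D3(BJ)/def2-TZVP it is -1.2 kcal/mol, a shift of -11.3 kcal/mol; so the reaction energy changes sign with the level. Among the 326 steps counted for this class, the median shift is -10.8 kcal/mol, with eight of ten between -11.6 kcal/mol and -10.1 kcal/mol; this step is among those counted and lies inside that span. Given a further step of the class, the class's rule gives its reaction energy at B3LYP-D3(BJ)/def2-TZVP as the one at B3LYP-D3(BJ)/def2-SVP less 10.8 kcal/mol, usually to within 0.8 kcal/mol, as far as that span reaches from the median; that margin is on the change of level alone. Applied to this step, the rule turns 10.1 kcal/mol into -0.7 kcal/mol (less 10.8 kcal/mol), against -1.2 kcal/mol at B3LYP-D3(BJ)/def2-TZVP, a gap of 0.5 kcal/mol, inside the margin.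

How often such an estimate holds was counted on some computed cases of the class; for further cases it may hold less often.

On the same geometries ωB97M-V/def2-TZVP gives this step a reaction energy of +4.5 kcal/mol. Whether the step is uphill or downhill therefore depends on the level.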